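Start with what the drawing fixes and nothing else. In `Fc1ccccc1[C:6]#[N+:1][S-:2]` the carbon C6 carries a fluorophenyl ring and is triple-bonded to N1, which bears a formal positive charge. N1 in turn carries S2, which bears a formal negative charge. In `Cl[C:9]#[CH:3]` the two carbons of the triple bond are unlike: C9 bears the chlorine and C3 bears a hydrogen.

What has to be known next is which end meets which. The ends of the first molecule are C6 and S2, and the ends of the second are C3 and C9, so two pairings are possible. One is drawn as `Fc1ccccc1[C:6]#[N+:1][S-:2].Cl[C:9]#[CH:3]>>Fc1ccccc1-[c:6]1[n:1][s:2][c:9](Cl)[cH:3]1`. Here C6-C3 and S2-C9 form, and the chlorine stands on the ring carbon joined to sulfur: this is the substituted carbon at sulfur path. The other is drawn as `Fc1ccccc1[C:6]#[N+:1][S-:2].Cl[C:9]#[CH:3]>>Fc1ccccc1-[c:6]1[n:1][s:2][cH:3][c:9]1Cl`. Here C6-C9 and S2-C3 form, and the chlorine stands on the ring carbon joined to C6: this is the substituted carbon at carbon path. Each path makes two new bonds. Either product holds a five-membered ring of sulfur, nitrogen and three carbons, and the two products differ only in where the chlorine sits.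

The structures alone cannot say how high either barrier stands, though a forecaster tried to reason it out. The forecaster reasoned that a chlorine on the carbon approaching C6 would be pushed into the aryl ring and would raise the barrier. The forecaster argued that the forming bond to sulfur would be long, and that a chlorine on the carbon approaching sulfur would sit away from the rest of the molecule. The forecaster assumed that the main orbital interaction would run from a filled orbital concentrated on sulfur into the empty orbital of the alkyne. It reasoned that chlorine would enlarge that empty orbital on C9, and that C9 would pair best with sulfur. The forecaster expected that the substituted carbon at sulfur path would have the lower barrier, and that a definite gap would separate the two paths.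

What follows is electronic energy at ωB97M-V/def2-TZVP on geometries from B3LYP-D3(BJ)/def2-SVP in the gas phase wherever nothing else is named, with each barrier counted from the separated molecules. On the order of the two barriers, the blind forecast that the substituted carbon at sulfur path would have the lower barrier does not hold: the barrier in electronic energy above the separated molecules at ωB97M-V/def2-TZVP//B3LYP-D3(BJ)/def2-SVP in the gas phase on the substituted carbon at sulfur path, 12.9 kcal/mol, is higher than that on the substituted carbon at carbon path, 11.7 kcal/mol. The blind forecast of 2.5 kcal/mol for the gap by which the substituted carbon at sulfur path would lie below the other, both barriers taken in electronic energy above the separated molecules at ωB97M-V/def2-TZVP//B3LYP-D3(BJ)/def2-SVP in the gas phase, came out 3.7 kcal/mol too large.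

A sceptic wants the gap stated in its own right, with its direction. The barrier in electronic energy above the separated molecules at ωB97M-V/def2-TZVP//B3LYP-D3(BJ)/def2-SVP in the gas phase of the substituted carbon at carbon path lies 1.2 kcal/mol below that of the substituted carbon at sulfur path. The substituted carbon at carbon path is favoured over the substituted carbon at sulfur path, of the paths computed. The levels tried divide on this verdict, and it belongs to the level named beside it.

What do the two saddle points look like? For the atoms and bonds below, charges are IAO charges and bond orders are Wiberg bond orders in the IAO basis, at B3LYP-D3(BJ)/def2-SVP. The optimised saddle point with chlorine next to sulfur has lengths of 2.34 Å for C6-C3 and 2.75 Å for S2-C9 at the transition state of the substituted carbon at sulfur path. Are the two new bonds forming in balance there? C6-C3 and S2-C9 are about equally far along at the transition state of the substituted carbon at sulfur path. The counterpart with chlorine next to C6 has lengths of 2.36 Å for C6-C9 and 2.68 Å for S2-C3 at the transition state of the substituted carbon at carbon path. The same question applies to this structure. S2-C3 and C6-C9 are about equally far along at the transition state of the substituted carbon at carbon path. Where on the way to the product do these structures stand? The transition state is early in both paths.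

Do C6 and S2 tell the paths apart? The two paths are about the same in the charge on C6 and the charge on S2, all at the transition state. That leaves the two carbons that came from the alkyne. The saddle point with chlorine next to sulfur carries C9 with a charge of -0.11 e at the transition state of the substituted carbon at sulfur path beside C3 with a charge of -0.26 e. Its counterpart carries C9 with a charge of -0.15 e at the transition state of the substituted carbon at carbon path beside C3 with a charge of -0.21 e.

What of the products themselves? The reaction energy in electronic energy between the separate, relaxed molecules of the two sides at ωB97M-V/def2-TZVP//B3LYP-D3(BJ)/def2-SVP in the gas phase on the substituted carbon at sulfur path, -91.7 kcal/mol, and that on the substituted carbon at carbon path, -91.3 kcal/mol, are about the same.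

One check remains: what does the level that supplied the geometries say about the barriers? The barrier in electronic energy above the separated molecules at B3LYP-D3(BJ)/def2-SVP in the gas phase on the substituted carbon at sulfur path, 8.5 kcal/mol, and that on the substituted carbon at carbon path, 8.2 kcal/mol, are about the same.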